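Student: I keep seeing several numbers for the barrier of one saddle point, so which one is the barrier of this step?

Tutor: Take the structures first, since every number belongs to them. `c1(C(F)(F)F)cc(cc(c1)C(F)(F)F)Nc1nccn[c:7]1[O-:2].[CH3:3][Br:4]>>FC(c1cc(Nc2[c:7]([O:2][CH3:3])nccn2)cc(c1)C(F)(F)F)(F)F.[Br-:4]` On the left, O2 carries the negative charge and sits on C7, a carbon of a six-membered ring with two ring nitrogens. The ring carbon next to C7 bears the nitrogen that links this ring to a benzene ring with two trifluoromethyl groups. C3 carries three hydrogens and Br4. On the right, O2 carries C3, and Br4 stands alone as bromide. O2-C3 forms and C3-Br4 breaks.

As drawn, the step is a substitution of halide by an aryloxide.

So what is open? How high does the saddle point stand, in which kind of energy, and above which zero?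

Here is the convention for the first answer: values are gas-phase electronic energy, counted from the separated molecules, except where stated. A neural network potential named OrbMol v2 produced energies and geometries. On this count the step has a 6.3 kcal/mol barrier in electronic energy above the separated molecules. The path was followed from a single starting conformer.

Now leave bare electronic energy behind. What happens to the number in free energy? Free energy (low modes after Grimme, at 298 K and 1 atm) in place of electronic energy lifts the barrier from the separate molecules by 11.8 kcal/mol. The step then has an 18.1 kcal/mol barrier in free energy above the separated molecules. The treatment of low modes after Grimme places each vibration's entropy between that of a harmonic oscillator and that of a free rotor, the softer the vibration the closer to the rotor, while zero-point energy and enthalpy stay harmonic.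

Next comes the zero. The substrate and the bromomethane can stand apart, or they can form one minimum on the reactant side. What does the second choice do to the number? It brings a 16.1 kcal/mol barrier in electronic energy above the complex of both partners. Counting from the complex of the two partners instead of the separated molecules puts 9.8 kcal/mol on the electronic barrier. The free-energy figure on this second choice is a 16.8 kcal/mol barrier in free energy above the complex of both partners. The potential mimics ωB97M-V with def2-TZVPD.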